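The forecaster saw two drawn molecules, the drawn product, the list of bonds that change, and the name of the method. It saw no energy, no length and no orbital from the calculation. The reaction is `Clc1ccc([CH:3]=[N+:8]=[N-:9])cc1.N#C[C:5]#[C:1]C#N>>N#C[C:5]1=[C:1](C#N)[N:9]=[N:8][C@@H:3]1c1ccc(Cl)cc1`, and partner A is `[N-:9]=[N+:8]=[CH:3]c1ccc(Cl)cc1`, which bears C3, N8 and N9, and partner B is `N#C[C:5]#[C:1]C#N`, which bears C1 and C5.

What do the drawings alone say? C3 carries one hydrogen and the chlorophenyl ring, and it is joined to N8, which is joined to the terminal N9. In the other molecule C5 and C1 share a triple bond, and each of them carries a cyano group. In the product C3-C5 is a new bond and N9-C1 is a new bond, so a five-membered ring closes. The triple bond C5-C1 drops to a double bond, and C3-N8 drops to a single bond.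

How high should the climb be? The forecaster reasoned that the two cyano groups would pull electrons out of the alkyne. It thought that the leading interaction would run from a high occupied orbital of the diazo compound to a low empty orbital of the alkyne. It expected nothing near the reacting carbons to slow the approach, and it expected a low barrier from the complex.

How long should the two new bonds be at the saddle point? The forecaster reasoned that the alkyne is the same at both ends, so that any unevenness would have to come from the diazo compound. It judged C3 to be the softer and more nucleophilic end, helped by its aryl group. It expected the contact at C3 to be the shorter one and the contact at N9 to be the longer one.

Where along the way should the saddle point lie? The forecaster argued that closing this ring should release much free energy, so that both new bonds would still be long there.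

Now the optimised saddle point, where the reacting atoms form a ring of five atoms. The motion across it belongs to a single imaginary frequency of 365i cm-1. The carbon-carbon contact comes out as a C3-C5 distance of 2.20 Å at the transition state, against a C3-C5 distance of 1.51 Å at the product end of the path. On this contact, the blind forecast of 2.25 Å for C3-C5 at the transition state came out 0.05 Å too long, which counts as a hit.

The contact between nitrogen and carbon is the next question. The optimised structure has an N9-C1 distance of 2.32 Å, and the path ends with an N9-C1 distance of 1.44 Å at the product end of the path. The blind forecast of 2.65 Å for N9-C1 at the transition state came out 0.33 Å too long.

How far have the bonds come in electronic terms? A word on terms comes here: by bond order is meant the Wiberg bond order in the IAO basis, by charge the IAO charge, at B3LYP-D3(BJ)/def2-SVP. At the saddle point the analysis finds C3-C5 with a bond order of 0.30 at the transition state and N9-C1 with a bond order of 0.24. Counted as progress, the two forming bonds have made 26% of their change in bond order on average. As to the place of the saddle point on the path, the blind forecast that the transition state would be early holds: this is an early transition state.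

What do the orbitals and the charge flow look like? In the frontier orbitals, the gap from the HOMO of partner B to the LUMO of partner A at B3LYP-D3(BJ)/def2-SVP, 7.3 eV, is larger than the gap from the HOMO of partner A to the LUMO of partner B at B3LYP-D3(BJ)/def2-SVP, 2.4 eV. Between the two molecules, partner A has given up 0.27 e of charge at the transition state.

What remains is the energy. The convention is this: energies are given in free energy (low modes after Grimme, 1 M) at M06-2X/def2-TZVP//B3LYP-D3(BJ)/def2-SVP in the gas phase, unless something else is named, and a barrier is counted from the complex of the two partners. The ring closure comes with a -37.4 kcal/mol reaction energy in free energy (low modes after Grimme, 1 M) between the minima at the two ends of the path at M06-2X/def2-TZVP//B3LYP-D3(BJ)/def2-SVP in the gas phase. In the split into parts, the 14.9 kcal/mol of electronic energy to distort partner A, the 12.4 kcal/mol of electronic energy to distort partner B and the electronic interaction energy of -21.9 kcal/mol between them add up to the barrier of 5.4 kcal/mol in electronic energy above the separated molecules at B3LYP-D3(BJ)/def2-SVP in the gas phase. The climb from the complex amounts to a barrier of 14.9 kcal/mol in free energy (low modes after Grimme, 1 M) above the complex of the two partners at M06-2X/def2-TZVP//B3LYP-D3(BJ)/def2-SVP in the gas phase. Set against that number, the blind forecast of 12.0 kcal/mol for the barrier in free energy (low modes after Grimme, 1 M) above the complex of the two partners at M06-2X/def2-TZVP//B3LYP-D3(BJ)/def2-SVP in the gas phase came out 2.9 kcal/mol too low.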